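`C/[N:2]=[C:5](\C)[O:9][c:3]1ccc(C=O)cc1`

Methyl groups sit on N2 and on C5 of the reactant `C/[N:2]=[C:5](\C)[O:9][c:3]1ccc(C=O)cc1`, and the product is `C[N:2]([C:5](C)=[O:9])[c:3]1ccc(C=O)cc1`. As drawn, from left to right, this step is a Chapman rearrangement. The reactant is an aryl imidate: C5 bears its methyl group, a double bond to N2 and a single bond to O9, while O9 links C5 to C3 of a six-membered carbon ring. C3 stands para to the formyl group on that ring and carries no hydrogen. N2 has two carbon neighbours in the reactant, its methyl carbon and C5. In the step, C3-O9 breaks and C3-N2 forms, and C3 passes from O9 to N2. C5-N2 drops to a single bond, and O9-C5 rises to a double bond. The product is an amide: N2 is bonded to three carbons, namely its methyl carbon, C5 and C3, and O9 has C5 as its one neighbour. The barriers told here are electronic energies, all at B3LYP-D3(BJ)/def2-SVP; each barrier stands above the reactant at its lowest located minimum; the geometries are those optimised in the gas phase, and a solvent model enters by single-point energies on them. In the gas phase this step's barrier is 36.2 kcal/mol; in a conductor-like polarizable continuum model of acetonitrile it is 31.2 kcal/mol, and the shift is -5.0 kcal/mol. In the class as counted, 151 steps, a median shift of -2.1 kcal/mol is found, and a span of -3.5 kcal/mol to -1.1 kcal/mol for eight of ten; this step, itself counted, lies below that span. Turning to a further step of this class, its barrier in the gas phase less 2.1 kcal/mol stands for the one in the conductor-like model of acetonitrile, the margin being 1.4 kcal/mol (so far does the span reach from its median); the margin tells how well the one medium's barrier can stand in for the other's, nothing on the continuum model's accuracy; the margin of this class is larger than half of its median shift (1.4 kcal/mol against 2.1 kcal/mol): in eight of ten counted steps the barrier shifts the same way, by -3.5 kcal/mol at one end and -1.1 kcal/mol at the other. For the step at hand, 36.2 kcal/mol less 2.1 kcal/mol gives 34.1 kcal/mol, beside 31.2 kcal/mol computed in the conductor-like model of acetonitrile, so that 2.9 kcal/mol lies between the two, outside the margin; had nothing been taken off, 5.0 kcal/mol would lie between the two.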